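Let us start with what is drawn. The three-atom partner `[CH:9]#[N+:7][NH-:1]` has a hydrogen on C9, a formal positive charge on N7 and a formal negative charge on N1, which also carries a hydrogen. The other partner, `C=CCN1C(=O)[CH:2]=[CH:5]C1=O`, is a five-membered imide ring with an allyl group on its nitrogen. C2 and C5 are joined by a double bond, and each of them sits next to a carbonyl group. In the product `C=CCN1C(=O)[C@H:2]2[CH:9]=[N:7][NH:1][C@H:5]2C1=O` we see the new bonds C9-C2 and N1-C5. The bond C2-C5 drops to a single bond, and the triple bond C9-N7 drops to a double bond. The reacting atoms C9, N7, N1, C5 and C2 make up a ring of five atoms at the transition state.

What would one say from the structures alone? The forecaster reasoned that the three-atom partner, bearing only hydrogens, should be a reactive species of high energy. It reasoned that the two carbonyl groups should bring down the empty orbital of the alkene, so that the filled orbital of the three-atom partner would pair with it. The forecaster thought that the ring should already keep the two alkene carbons in the arrangement that the new ring needs. A small barrier was therefore expected. For the reaction energy, the forecaster argued that trading pi bonds for sigma bonds should pay well, and that the unstabilised partner would start from a high point. The forecaster pictured the two fused five-membered rings as costing nothing extra, and a strongly negative reaction energy was expected.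

Now we need energies, and a convention for them: energies are given in electronic energy at ωB97M-V/def2-TZVP//B3LYP-D3(BJ)/def2-SVP in the gas phase, unless something else is named, and a barrier is counted from the separated molecules. For the saddle point we then write on the board a barrier in electronic energy above the separated molecules at ωB97M-V/def2-TZVP//B3LYP-D3(BJ)/def2-SVP in the gas phase that comes to -0.3 kcal/mol. The blind forecast of 6.0 kcal/mol for the barrier in electronic energy above the separated molecules at ωB97M-V/def2-TZVP//B3LYP-D3(BJ)/def2-SVP in the gas phase came out 6.3 kcal/mol too high. The product side comes with a reaction energy of -70.6 kcal/mol in electronic energy between the separate, relaxed molecules of the two sides at ωB97M-V/def2-TZVP//B3LYP-D3(BJ)/def2-SVP in the gas phase. On that quantity, the blind forecast of -56.0 kcal/mol for the reaction energy in electronic energy between the separate, relaxed molecules of the two sides at ωB97M-V/def2-TZVP//B3LYP-D3(BJ)/def2-SVP in the gas phase came out 14.6 kcal/mol too high.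

Next we ask from where we count. The two partners form a complex on their way, and from it the same saddle point has a barrier in electronic energy above the complex of the two partners at ωB97M-V/def2-TZVP//B3LYP-D3(BJ)/def2-SVP in the gas phase that comes to 6.8 kcal/mol. At the level of the geometry, counted from the complex of the two partners the barrier in electronic energy at B3LYP-D3(BJ)/def2-SVP in the gas phase is 9.5 kcal/mol higher than counted from the separated molecules. One caution: in a basis of this size each partner borrows the other's basis functions once the two are close, which lowers the complex and the transition state by a few kcal/mol against the separated molecules (basis-set superposition).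

Then we keep the geometries and change the level: on the geometries optimised at B3LYP-D3(BJ)/def2-SVP, the saddle point's and those of the minima on both sides, the barrier in electronic energy above the separated molecules in the gas phase comes to -3.9 kcal/mol at B3LYP-D3(BJ)/def2-SVP, 0.7 kcal/mol at M06-2X/def2-TZVP, -1.1 kcal/mol at ωB97X-D/def2-SVP and -0.3 kcal/mol at ωB97M-V/def2-TZVP. Written as shifts, going from B3LYP-D3(BJ)/def2-SVP to M06-2X/def2-TZVP//B3LYP-D3(BJ)/def2-SVP, in electronic energy in the gas phase, raises the barrier, counted from the separated molecules, by 4.5 kcal/mol. Likewise, going from B3LYP-D3(BJ)/def2-SVP to ωB97X-D/def2-SVP//B3LYP-D3(BJ)/def2-SVP, in electronic energy in the gas phase, raises the barrier, counted from the separated molecules, by 2.7 kcal/mol.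

The medium comes at the end of our round. For the nonpolar choice, going from the gas phase to a conductor-like polarizable continuum model of toluene at B3LYP-D3(BJ)/def2-SVP, in electronic energy, raises the barrier, counted from the separated molecules, by 1.3 kcal/mol. For acetonitrile in one model, going from the gas phase to a conductor-like polarizable continuum model of acetonitrile at B3LYP-D3(BJ)/def2-SVP, in electronic energy, raises the barrier, counted from the separated molecules, by 2.3 kcal/mol. In the other model, going from the gas phase to the SMD (solvation model based on density) continuum model of acetonitrile at B3LYP-D3(BJ)/def2-SVP, in electronic energy, raises the barrier, counted from the separated molecules, by 2.2 kcal/mol.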